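`C[n:4]1[n:1][n:3][c:5](-c2ccccc2-c2ccc(F)cc2)[n:9]1`

The bonds to follow are C5-N3, N4-N1, C5-N9 and N1-N3, all four of them in the labelled reaction `C[n:4]1[n:1][n:3][c:5](-c2ccccc2-c2ccc(F)cc2)[n:9]1>>C[N-:4][N+:9]#[C:5]c1ccccc1-c1ccc(F)cc1.[N:1]#[N:3]`. The step drawn here, read from left to right, is a loss of dinitrogen from a 2,5-disubstituted tetrazole to a nitrile imine.

The reactant holds a five-membered ring of four nitrogen atoms and one carbon atom. Going round it from the nitrogen that bears the methyl group, the atoms run N4, N1, N3, C5, N9, and N9 is bonded back to N4. Two bonds of that ring break: C5-N3 and N4-N1. Each of them joins one atom of the pair N1 and N3 to the rest of the ring. Once both are cut, N1 and N3 are held by the bond between them alone, and N1-N3 stands in the product as the triple bond of dinitrogen. The other three ring atoms stay joined as an open chain, with N4 bonded to N9 and N9 bonded to C5. In that chain C5-N9 is drawn as a triple bond. The drawn reactant carries no formal charges, whereas the drawn chain has a minus charge on N4 and a plus charge on N9, and it is neutral overall. No bond forms between atoms that were apart in the reactant.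

Now to what the reacting atoms bear. N4 carries a methyl group, and that group stays on N4 through the step. C5 carries an aryl group, a benzene ring bonded to C5 through one of its carbons, with a second benzene ring on the ortho carbon next to that link. The second ring bears a fluorine atom para to the bond joining the two rings. N1, N3 and N9 bear no substituent, and N1 and N3 leave with nothing attached. None of the bonds of the methyl group or of the two benzene rings changes as drawn, and the aryl group stays on C5 in the product.

How far have C5-N3 and N4-N1 come at the saddle point?

How far a bond has come means the share that it has made of its change in Wiberg bond order between the path's two ends; energies are electronic, at B3LYP-D3(BJ)/def2-SVP, in the gas phase, counted from the minimum at the reactant end of the path. The barrier comes to 41.9 kcal/mol, the reaction energy to +21.2 kcal/mol. The saddle point has C5-N3 at 1.81 Å (bond order 0.52) and N4-N1 at 2.13 Å (bond order 0.34). On the mean the two breaking bonds have come 68% of their way at the saddle point; the 215 steps of its class computed alike show a median of 68%, eight of ten between 67% and 70%: this step lies at that median. Cut in two at their median reaction energy, +18.9 kcal/mol, these steps stand so: the less uphill half has its saddle points at a median of 68%, the other half at 68%: within a point of each other: in this class the two halves do not part; this step is of the more uphill half. From class to class: of the 116 classes computed alike, the third whose median reaction energies are the most downhill (-107.7 kcal/mol to -31.9 kcal/mol) has its classes' saddle points at a median of 27%, the middle third 40%, the third at the uphill end (-6.0 kcal/mol to +37.8 kcal/mol) 51%; this step's class, at +18.9 kcal/mol, is of the last third; for related steps textbooks know this direction, the more downhill the earlier the saddle point, as the Hammond postulate. Eight of ten or more of the steps of this step's class keep within 2 points of its median; allow for as much on a next step of the class.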